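Can you walk me along this reaction, from the amine borane and carbon dioxide to what stands on the other side?

Gladly, and we begin at the reactant end, with the drawing itself: `C[Si](C)(C)C[N@H+:1](C)[BH3-:8].O=[C:4]=[O:6]>>C[Si](C)(C)C[N:1](C)[BH2:8].O=[CH:4][OH:6]`. On the left, `[BH3-:8][N@@H+:1](C)C[Si](C)(C)C` has a nitrogen, N1, with four neighbours: a methyl group, a methylene carbon that carries the trimethylsilyl group, the hydrogen H1, and the boron B8. Formally, N1 bears the plus charge and B8 the minus charge. B8 carries three hydrogens, and one of them is named H8. The partner, `O=[C:4]=[O:6]`, has the carbon C4 doubly bonded to two oxygens, and one of these is O6.

The step drawn here, read from left to right, is a transfer of two hydrogens from an amine borane to carbon dioxide.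

Now compare the two sides atom by atom. H1 starts on N1 and stands on O6 on the right. H8 starts on B8 and stands on C4 on the right. Two bonds form, H1-O6 and H8-C4, and two break, H1-N1 and B8-H8. C4-O6 drops to a single bond. The right side holds `[BH2:8][N:1](C)C[Si](C)(C)C`, where B8 has two hydrogens and N1 has three neighbours, and `O=[CH:4][OH:6]`, where C4 bears the former H8 and O6 bears the former H1.

Two conventions come in here, for the numbers on the way. Unless the sentence names something else, read every energy as electronic energy at B3LYP-D3(BJ)/def2-SVP in the gas phase and every barrier as measured from the complex of the two partners. Likewise, by bond order is meant the Wiberg bond order in the IAO basis. The path has a single stage.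

Keep your eye on H1, between N1 and O6, and on H8, between B8 and C4. At 50% of the stretch of the path in which the bonds change, the electronic energy at B3LYP-D3(BJ)/def2-SVP in the gas phase is 22.9 kcal/mol above the complex of the two partners, with H1-O6 at 1.37 Å (bond order 0.28), H8-C4 at 1.27 Å (0.56), H1-N1 at 1.13 Å (0.58), B8-H8 at 1.53 Å (0.36).

Where does the transition state lie? The transition state lies at 54% of the stretch of the path in which the bonds change.

How high does that saddle point stand? The climb comes out as a 23.8 kcal/mol barrier at B3LYP-D3(BJ)/def2-SVP in the gas phase, in electronic energy, above the complex of the two partners. Beside that stands a 30.5 kcal/mol barrier at ωB97M-V/def2-TZVP//B3LYP-D3(BJ)/def2-SVP in the gas phase, in electronic energy, above the complex of the two partners.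

How far have the four bonds come at that saddle point? At the transition state the four forming and breaking bonds stand, on average, at 61% of their change in bond order; under 40% counts as early and over 60% as late, so it is late; the per cent of the stretch measures something else, the place on the way.

Set H8-C4 and B8-H8 beside H1-N1: where do they stand at the transition state? H8-C4 is further along than H1-N1 at the transition state, and at the transition state, B8-H8 is further along than H1-N1.

Now go on to O6 and C4, the atoms that receive H1 and H8. At 99% of the stretch of the path in which the bonds change, the electronic energy at B3LYP-D3(BJ)/def2-SVP in the gas phase is 12.3 kcal/mol above the complex of the two partners, with H1-O6 at 0.99 Å (bond order 0.77), H8-C4 at 1.12 Å (0.85), H1-N1 at 1.85 Å (0.08), B8-H8 at 2.01 Å (0.05). From the point at 99% of that stretch the energy has 7.1 kcal/mol yet to fall to the minimum at the product end of the path. The step carries a reaction energy of 5.2 kcal/mol at B3LYP-D3(BJ)/def2-SVP in the gas phase, in electronic energy, between the minima at the two ends of the path.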